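`C[C@@H:6]1[N:9]=[N:3][CH2:8][CH:7]=[C:1]1Cl>>C/[CH:6]=[C:1](\Cl)[CH:7]=[CH2:8].[N:9]#[N:3]`

`CC(C)(C)O[C:1]1=[CH:7][CH2:8][N:3]=[N:9][C@H:6]1C>>CC(C)(C)O/[C:1](=[CH:6]\C)[CH:7]=[CH2:8].[N:9]#[N:3]`

The pair shown is made of two reactions of a single class: from left to right as drawn, a retro-Diels-Alder loss of dinitrogen from a 3,6-dihydropyridazine to a diene each time.

Single change between the two: the group on C1, a chlorine atom in the chloro member and a tert-butoxy group, bound through its oxygen, in the tert-butoxy member. Left-hand side, each time: one molecule, a six-membered ring holding a nitrogen-nitrogen double bond and a carbon-carbon double bond. Right-hand side, each time: two molecules, an open-chain diene and dinitrogen. The bonds that are gone are the same in both members: C6-N9 and C8-N3 break. New on the right-hand side: C6-C1 rises to a double bond, C7-C8 rises to a double bond, and N3-N9, double on the left, is a triple bond. C1-C7 drops to a single bond. The changed group sits on C1 on both sides, and C1 is itself an atom whose bonds change: C6-C1 and C1-C7. C1 stands one bond from C6, an end of the broken C6-N9, and two bonds from C8, an end of the broken C8-N3. On the right-hand side, C1 is an inner carbon of the diene.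

Lower means further towards the negative; at 1.0 kcal/mol or less apart, two reaction energies are too close to call; for both members the reaction energy is taken between the separate, relaxed molecules of the two sides, right-hand side less left-hand side; gas phase and electronic energy are common to the four reaction energies; reactants and products keep the structures optimised at B3LYP-D3(BJ)/def2-SVP, at whichever level their energy is computed.

At B3LYP-D3(BJ)/def2-SVP the reaction energy of the chloro member is -33.9 kcal/mol and that of the tert-butoxy member -30.3 kcal/mol; the two differ by 3.6 kcal/mol, with the chloro member the lower.

The reaction energies at B3LYP-D3(BJ)/def2-TZVP are -39.3 kcal/mol (the chloro member) and -36.5 kcal/mol (the tert-butoxy member); the two differ by 2.8 kcal/mol, with the chloro member the lower.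

Subtracting the chloro member's reaction energy from the tert-butoxy member's gives the energy of a formal exchange: the tert-butoxy member's reaction forwards, the chloro member's backwards.

As the level changes, the chloro member's reaction energy shifts by -5.4 kcal/mol, the tert-butoxy member's by -6.2 kcal/mol; the difference was +3.6 kcal/mol and becomes +2.8 kcal/mol: a change of 0.8 kcal/mol.

In this class, where 315 pairs of 253 reactions are counted, the median shift of a reaction energy is 6.1 kcal/mol in size, the median change of a difference 0.3 kcal/mol; eight in ten differences change by 0.7 kcal/mol or less; for the 240 pairs that can be ranked at B3LYP-D3(BJ)/def2-SVP, the ranking at B3LYP-D3(BJ)/def2-TZVP is the same in 224, reversed in none and too close to call in 16; this pair was itself counted.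

Given a further pair from this class, no correction is applied: the difference at B3LYP-D3(BJ)/def2-SVP is taken over at B3LYP-D3(BJ)/def2-TZVP, and eight times out of ten that misses by 0.7 kcal/mol or less; the ranking is kept in 224 of 240 ranked pairs; single reaction energies are shifted at least twice as much, 6.1 kcal/mol against 0.3 kcal/mol in the median; the accuracy of either level is not what these counts test.

This pair's own difference changes by 0.8 kcal/mol between the two settings, outside the rule's 0.7 kcal/mol; and the chloro member keeps the lower reaction energy from B3LYP-D3(BJ)/def2-SVP to B3LYP-D3(BJ)/def2-TZVP.

How often such an estimate holds was counted on some computed cases of the class; for further cases it may hold less often.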